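Start with the groups in the drawing, `CC(=O)[N-:9][N+:3](C)=[CH2:8].CO[CH:5]=[CH2:6]>>CO[C@@H:5]1[N:9](C(C)=O)[N:3](C)[CH2:8][CH2:6]1`: an acetyl group sits on N9, a methyl group on N3, and a methoxy group on C5. As drawn, from left to right, this step is a 1,3-dipolar cycloaddition of an azomethine imine to an alkene.

The azomethine imine `[CH2:8]=[N+:3](C)[N-:9]C(C)=O` has its reacting atoms in the chain N9, N3, C8. N9 carries the formal negative charge and is bonded to the acetyl carbon and to N3. N3 carries the formal positive charge, holds its methyl group and is double-bonded to C8, a methylene end with two hydrogens. The alkene `[CH2:6]=[CH:5]OC` has C5, which holds one hydrogen and the methoxy oxygen, double-bonded to C6, a second methylene end.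

Two bonds form: C8-C6 joins the two methylene ends, and N9-C5 joins the negatively charged nitrogen to the methoxy-bearing carbon. C8-N3 drops to a single bond, and C6-C5 drops to a single bond. The acetyl group, the methyl group on N3 and the methoxy group stay attached where they are drawn, with none of their own bonds changing.

What is new in the product is a saturated five-membered ring with two adjacent nitrogens, and both formal charges are gone. Read around, the ring runs C5, N9, N3, C8, C6. C5 is now a stereocentre, bearing the methoxy group, one hydrogen, N9 and C6. N9 now has three single bonds, to the acetyl carbon, N3 and C5, and N3 has three single bonds, to its methyl carbon, N9 and C8. The transition state of this step has the exo shape.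

Electronic energies in the gas phase, barriers from the separated molecules; both levels on geometries from B3LYP-D3(BJ)/def2-SVP. At B3LYP-D3(BJ)/def2-SVP this step's barrier is 5.4 kcal/mol, at B3LYP-D3(BJ)/def2-TZVP 9.7 kcal/mol: a move by +4.3 kcal/mol. Among the 95 steps of its class computed alike the median move is +4.2 kcal/mol; between +3.5 kcal/mol and +5.0 kcal/mol lie eight of ten: this step lies inside that span. What to allow for on a next step of this class computed alike: 0.8 kcal/mol around the barrier at B3LYP-D3(BJ)/def2-SVP with the class's median added, as in eight of ten or more of these steps. For this step too the sum came within the allowance: 9.6 kcal/mol, 0.1 kcal/mol from its barrier at B3LYP-D3(BJ)/def2-TZVP; with nothing added the two barriers lie 4.3 kcal/mol apart; this step is itself among the 95 steps counted.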